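The question is how high the barrier of the step `CC(=O)/[CH:4]=[N+:9](\C)[CH2-:8].C[C:6](C(F)(F)F)=[CH2:2]>>CC(=O)[C@H:4]1[N:9](C)[CH2:8][CH2:2][C@:6]1(C)C(F)(F)F` stands, how long the two forming bonds are at the transition state, and where on the path that transition state lies.

On first sight of the structures the forecaster reasoned that C8 would be the most nucleophilic end of the ylide. It reasoned that the bare carbon C2 would have the largest coefficient on the alkene. The trifluoromethyl group should pull electron density from the alkene, so that the ylide would donate into it. The forecaster concluded that C8-C2 should be the shorter of the two contacts at the transition state. The forecaster expected C4-C6 to stay long, with the acetyl group on C4 and with a methyl and a trifluoromethyl group on C6. The forecaster judged that the ylide would be a high-lying, reactive dipole. It inferred that the transition state should come early, with both forming bonds long and the ring still open. The forecaster reasoned that the substituents on C6 and the entropic cost of aligning the two molecules would add to the free-energy barrier.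

As drawn, from left to right, this step is a 1,3-dipolar cycloaddition of an azomethine ylide to an alkene.

Partner A is `[CH2-:8]/[N+:9](C)=[CH:4]/C(C)=O`, which bears C4, C8 and N9, and partner B is `[CH2:2]=[C:6](C)C(F)(F)F`, which bears C2 and C6. In partner A, C4 bears the acetyl group, N9 bears a methyl group and a formal positive charge, and C8 is a methylene end with a formal negative charge. In partner B, C6 bears a methyl group and a trifluoromethyl group, and C2 is a methylene end drawn double to C6. Two bonds form, C4-C6 and C8-C2, and they close a five-membered ring of C4, N9, C8, C2 and C6. C6-C2 and C4-N9 each drop to a single bond.

What does the calculation find between the two ends? The path has a single stage, and the saddle point on it has a single imaginary frequency of 306i cm-1. Its shape is endo, with the acetyl carbonyl group s-cis to the reacting C4-N9 double bond. Endo and exo go by the alkene's methyl group here, and not by its trifluoromethyl group.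

The next thing to measure is the distance across each forming bond. The optimised structure has a C8-C2 distance of 2.24 Å at the transition state. The forecast of 2.20 Å for C8-C2 proved 0.04 Å too short, which counts as a hit. Across the other contact it has a C4-C6 distance of 2.62 Å. The forecast of 2.52 Å for C4-C6 proved 0.10 Å too short, which counts as a hit. The motion in the imaginary mode divides between these two contacts: C4-C6 makes up 22% of the stretching of the two forming bonds in the imaginary mode, and C8-C2 makes up 78% of the stretching of the two forming bonds in the imaginary mode. Where the path ends, the product has a C4-C6 distance of 1.59 Å at the product end of the path and a C8-C2 distance of 1.54 Å.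

How far have the bonds come at the saddle point? The bond orders are of Wiberg's kind, in the IAO basis and the charges are IAO charges, at B3LYP-D3(BJ)/def2-SVP. The forming bonds show a C4-C6 bond order of 0.19 at the transition state and a C8-C2 bond order of 0.34. Among the bonds already present, the same structure has a C6-C2 bond order of 1.57 and a C8-N9 bond order of 1.37. C4-C6 has covered 20% of the way to its product bond order, and C8-C2 has covered 32% of the way to its product bond order. On average the two forming bonds stand at 26% of their change in bond order. The blind forecast that the transition state would be early holds: the transition state is early.

Each reacting carbon can now be compared at two points of the path. Partner A has a charge of -0.24 e on C4 at the reactant end of the path and a charge of -0.18 e on C4 at the transition state. Its methylene end has a charge of -0.25 e on C8 at the reactant end of the path and a charge of -0.20 e on C8 at the transition state. Partner B has a charge of -0.03 e on C6 at the reactant end of the path and a charge of -0.07 e on C6 at the transition state. Its methylene end has a charge of -0.29 e on C2 at the reactant end of the path and a charge of -0.29 e on C2 at the transition state.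

The frontier orbitals come next, with the HOMO of partner A at -5.2 eV at B3LYP-D3(BJ)/def2-SVP and the LUMO of partner A at -1.5 eV at B3LYP-D3(BJ)/def2-SVP. Across from them stand the HOMO of partner B at -7.8 eV at B3LYP-D3(BJ)/def2-SVP and the LUMO of partner B at -0.6 eV at B3LYP-D3(BJ)/def2-SVP. The gap from the HOMO of partner B to the LUMO of partner A at B3LYP-D3(BJ)/def2-SVP, 6.4 eV, is larger than the gap from the HOMO of partner A to the LUMO of partner B at B3LYP-D3(BJ)/def2-SVP, 4.6 eV.

The remaining questions concern energy, and here the level is ωB97X-D/def2-TZVP//B3LYP-D3(BJ)/def2-SVP in the gas phase, energies are told in free energy (low modes after Grimme, 1 M) and a barrier is measured from the complex of the two partners, save where something else is named. Each partner pays for reaching its geometry at the saddle point, and the electronic distortion energy of partner B at B3LYP-D3(BJ)/def2-SVP in the gas phase, 8.7 kcal/mol, is larger than that of partner A, 7.2 kcal/mol. Against that cost stands an electronic interaction energy of -19.1 kcal/mol between the two distorted partners at the transition state at B3LYP-D3(BJ)/def2-SVP in the gas phase. Over the whole step the calculation gives a -39.6 kcal/mol reaction energy at ωB97X-D/def2-TZVP//B3LYP-D3(BJ)/def2-SVP in the gas phase, in free energy (low modes after Grimme, 1 M), between the minima at the two ends of the path.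

That leaves the height of the step, where the path shows a barrier of 9.4 kcal/mol at ωB97X-D/def2-TZVP//B3LYP-D3(BJ)/def2-SVP in the gas phase, in free energy (low modes after Grimme, 1 M), above the complex of the two partners. The blind forecast of 18.0 kcal/mol for the barrier in free energy (low modes after Grimme, 1 M) above the complex of the two partners at ωB97X-D/def2-TZVP//B3LYP-D3(BJ)/def2-SVP in the gas phase proved 8.6 kcal/mol too high.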